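Question: for the step `N[C:5](O)(O[CH3:7])[CH2:3]O>>N[C:5]1(O)O[CH2:7]1.O[CH3:3]`, what would a reader of the bare structures forecast for the barrier, for the two bonds to the moving hydrogen and for the position of the transition state, and what does the calculation give?

The forecaster thought at once of a forced exchange of bonds among four atoms. To the forecaster, C5, C3, H7 and C7 would have to be held in a tight ring while two single bonds break and two form. The forecaster reasoned that the molecule would offer scant help for this. It reasoned that lone pairs of the amino and hydroxyl groups on C5 could ease the parting of C3 somewhat. The forecaster judged that the methyl group would be a reluctant giver of its hydrogen, and that the hydroxymethyl carbon would be a poor taker. It thought that the small ring to be closed would add to the cost. The barrier was therefore expected to be very high. For the hydrogen, the forecaster argued that an exchange of this kind would place H7 near the middle between its two carbons. The forecaster expected both bonds to H7 to be stretched beyond the ordinary, and it guessed that the forming one would be the slightly longer of the two. The forecaster concluded that the transition state would be central.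

Now the structures as drawn. The reactant `N[C:5](O)(O[CH3:7])[CH2:3]O` has a saturated carbon, C5, that bears an amino group, a hydroxyl group, a methoxy group whose carbon is C7, and a hydroxymethyl group whose carbon is C3. In the products, `N[C:5]1(O)O[CH2:7]1` holds a three-membered ring of C5, the ether oxygen and C7, and `O[CH3:3]` holds C3 with H7 attached. Four bonds change between the two pictures. C5-C3 breaks. C7-H7 breaks. C5-C7 forms. C3-H7 forms. The reacting atoms make a ring of four atoms at the saddle point.

The geometry comes next. The calculation gives, around that four-membered ring, lengths of 1.35 Å for C3-H7 and 2.34 Å for C5-C7 and 1.46 Å for C7-H7 and 2.51 Å for C5-C3 at the transition state. The guess that the forming bond to H7 would be slightly longer than the breaking bond does not hold: it is the shorter.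

How far has each bond changed? A word on the measures: bond orders are Wiberg bond orders in the IAO basis and charges are IAO charges, at B3LYP-D3(BJ)/def2-SVP on the data set's geometries. For the two bonds to hydrogen the calculation finds that C3-H7 has made 55% of its change in bond order at the transition state, and that C7-H7 has made 55% of its change in bond order. For the two bonds between carbons it finds that C5-C3 has made 76% of its change in bond order, and that C5-C7 has made 20% of its change in bond order. Within the pair of forming bonds, the bond order of C3-H7 at the transition state, 0.52, is larger than that of C5-C7, 0.19. Averaged over the ring, the four forming and breaking bonds have made 51% of their change in bond order on average at the transition state. The charges at the ring atoms, as the calculation gives them, are C5 with a charge of 0.49 e, C7 with a charge of -0.32 e and C3 with a charge of -0.24 e.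

The question of height remains, and it needs a convention: the level is B3LYP-D3/TZVP in the gas phase and the energies are given in electronic energy, unless something else is named; a barrier is counted from the reactant as the data set optimised it on its own. The energies are the RGD1 data set's own, at B3LYP-D3/TZVP; the set assigned the saddle point to this reaction with a trained classifier and reports no path followed from it at a DFT level; bond orders and charges are ours, at B3LYP-D3(BJ)/def2-SVP on the data set's geometries. For the forward direction the calculation gives a barrier of 84.8 kcal/mol in electronic energy at B3LYP-D3/TZVP in the gas phase (above the reactant as the data set optimised it on its own). Between the two sides it gives a reaction energy of 31.1 kcal/mol in electronic energy at B3LYP-D3/TZVP in the gas phase (between the molecules of the two sides, each as the data set optimised it on its own). For the way back it gives a 53.6 kcal/mol reverse barrier in electronic energy at B3LYP-D3/TZVP in the gas phase (above the separate products, each as the data set optimised it on its own).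

The verdicts follow, item by item. On the height: the blind forecast of 78.0 kcal/mol for the barrier in electronic energy at B3LYP-D3/TZVP in the gas phase (above the reactant as the data set optimised it on its own) came out 6.8 kcal/mol too low. On the forming bond to hydrogen: the blind forecast of 1.45 Å for C3-H7 at the transition state came out 0.10 Å too long, which counts as a hit. On the breaking bond to hydrogen: the forecast of 1.35 Å for C7-H7 came out 0.11 Å too short, which counts as a hit. On the position of the saddle point: the blind forecast that the transition state would be central holds: the saddle point is central.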